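Four bonds change as drawn when `C[CH2:6][OH:7]` and `C[C:5]#[N:8]` react: H6-C5 forms, N8-H7 forms, C6-H6 breaks and O7-H7 breaks. The labelled equation is `C[CH2:6][OH:7].C[C:5]#[N:8]>>C[CH:6]=[O:7].C/[CH:5]=[N:8]/[H]`. In the alcohol `C[CH2:6][OH:7]`, H6 sits on the carbon C6 that carries the hydroxyl oxygen O7, and H7 sits on O7 itself. In the nitrile `C[C:5]#[N:8]`, C5 and N8 are joined by a triple bond. Both hydrogens pass from one molecule to the other, H6 from carbon to carbon and H7 from oxygen to nitrogen. What remains of the alcohol is the aldehyde `C[CH:6]=[O:7]`, in which C6-O7 rises to a double bond. The nitrile becomes the imine `[H]/[N:8]=[CH:5]/C`, in which the link between its carbon and nitrogen is drawn as a double bond. At the saddle point the reacting atoms C6, H6, C5, N8, H7 and O7 form a ring of six atoms. The drawn structures tell which bonds change, and they leave the energies open. How high does this saddle point lie above the two separate molecules? How much does that height move when the energy is evaluated again at another level? For the answers a convention is needed: the level is B3LYP-D3(BJ)/def2-SVP in the gas phase and the energies are given in electronic energy, unless something else is named; a barrier is counted from the separated molecules. The saddle point and the minima on both sides were optimised at that level, and every other level enters as a single point on those geometries. At the geometries' own level the calculation gives a 27.6 kcal/mol barrier in electronic energy above the separated molecules at B3LYP-D3(BJ)/def2-SVP in the gas phase. The two sides of the equation are separated by a reaction energy in electronic energy between the separate, relaxed molecules of the two sides at B3LYP-D3(BJ)/def2-SVP in the gas phase that comes to 4.2 kcal/mol. What is the share of the dispersion term in this barrier? With the term left out, the calculation gives a 31.3 kcal/mol barrier in electronic energy above the separated molecules at B3LYP/def2-SVP//B3LYP-D3(BJ)/def2-SVP in the gas phase. As for the term itself, at B3LYP-D3(BJ)/def2-SVP, in electronic energy, the D3(BJ) dispersion term lowers the barrier, counted from the separated molecules, by 3.7 kcal/mol. The reaction energy obtained with the term left out is a reaction energy in electronic energy between the separate, relaxed molecules of the two sides at B3LYP/def2-SVP//B3LYP-D3(BJ)/def2-SVP in the gas phase that comes to 4.3 kcal/mol. Next come the two levels with the other basis set. The calculation gives a 39.2 kcal/mol barrier in electronic energy above the separated molecules at M06-2X/def2-TZVP//B3LYP-D3(BJ)/def2-SVP in the gas phase. Set against the geometries' own level, going from B3LYP-D3(BJ)/def2-SVP to M06-2X/def2-TZVP//B3LYP-D3(BJ)/def2-SVP, in electronic energy in the gas phase, raises the barrier, counted from the separated molecules, by 11.6 kcal/mol. Alongside this barrier stands a reaction energy in electronic energy between the separate, relaxed molecules of the two sides at M06-2X/def2-TZVP//B3LYP-D3(BJ)/def2-SVP in the gas phase that comes to 10.1 kcal/mol. For the remaining level the calculation gives a 39.0 kcal/mol barrier in electronic energy above the separated molecules at ωB97M-V/def2-TZVP//B3LYP-D3(BJ)/def2-SVP in the gas phase. Its companion is a reaction energy in electronic energy between the separate, relaxed molecules of the two sides at ωB97M-V/def2-TZVP//B3LYP-D3(BJ)/def2-SVP in the gas phase that comes to 7.5 kcal/mol. Against the starting level, going from B3LYP-D3(BJ)/def2-SVP to ωB97M-V/def2-TZVP//B3LYP-D3(BJ)/def2-SVP, in electronic energy in the gas phase, raises the barrier, counted from the separated molecules, by 11.4 kcal/mol.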